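What the forecaster could see were the structures, the bonds that change, the level and the medium; what it could not see was any number from the calculation. The drawing is `COC[CH2:3][OH:9].C/[N:7]=[CH:8]/C1CC1>>COC[CH:3]=[O:9].C[NH:7][CH2:8]C1CC1`. The step drawn here, read from left to right, is an uncatalysed transfer of two hydrogens from an alcohol to an imine. Partner A is `COC[CH2:3][OH:9]`, which bears H9, C3, H3 and O9, and partner B is `C/[N:7]=[CH:8]/C1CC1`, which bears N7 and C8.

Partner A is an alcohol: C3 carries the hydroxyl group with O9 and H9, the hydrogen H3 and a methoxymethyl chain. Partner B is an imine: N7 carries a methyl group, and C8 carries a cyclopropyl ring and one hydrogen. The drawing moves H9 from O9 to N7 and H3 from C3 to C8. Two bonds break, H3-C3 and O9-H9, and two form, H3-C8 and H9-N7. C3-O9 rises to a double bond, and C8-N7 drops to a single bond.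

The forecaster reasoned that two bonds would have to break with little relief from charge separation. It guessed the barrier from that, and it expected the basic nitrogen N7 to lower the figure a little. The forecaster thought that the proton half should run ahead of the hydride half. It expected H9 to stand close to N7 already, and it expected H3-C3 to be stretched but short of the midpoint of breaking. The forecaster argued that the two sides should lie at roughly equal energy, so it concluded that the transition state should sit near the middle of the path.

Now to the calculated geometry, starting with the bonds that have to go. Partner A starts out with O9-H9 at 0.99 Å at the reactant end of the path and H3-C3 at 1.11 Å.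

Follow H9 to the saddle point. The optimised transition state has H9-N7 at 1.12 Å at the transition state. The forecast of 1.20 Å for H9-N7 is 0.08 Å longer than the calculated value and counts as a hit. On the oxygen side of that hydrogen the same structure shows O9-H9 at 1.42 Å. In the product the nitrogen keeps H9-N7 at 1.02 Å at the product end of the path.

Next comes H3, the hydrogen that travels between two carbons. The transition state holds it with H3-C3 at 1.27 Å at the transition state. The forecast of 1.38 Å for H3-C3 is 0.11 Å longer than the calculated value. Toward the imine carbon the structure has H3-C8 at 1.52 Å, and the amine carries H3-C8 at 1.12 Å at the product end of the path.

A ruler gives a distance, and a bond order gives the bonding that remains in it. The charges are IAO charges and the bond orders are of Wiberg's kind, in the IAO basis, at B3LYP-D3(BJ)/def2-SVP. Around H9 the transition state has a bond order of 0.64 for H9-N7 at the transition state and a bond order of 0.25 for O9-H9. Around H3 it has a bond order of 0.33 for H3-C8 and a bond order of 0.58 for H3-C3. The two bonds between heavy atoms carry a bond order of 1.31 for C3-O9 and a bond order of 1.37 for C8-N7.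

Now for the road travelled. On the side of the nitrogen, H9-N7 has made 67% of its change in bond order, and O9-H9 has made 69% of its change in bond order. On the carbon side, H3-C8 has made 36% of its change in bond order, and H3-C3 has made 38% of its change in bond order. On average the four forming and breaking bonds stand at 52% of their change in bond order. The blind forecast that the transition state would be central holds: the transition state is central. The path has a single stage.

That leaves the money question: what does the whole move cost? The level is ωB97M-V/def2-TZVP//B3LYP-D3(BJ)/def2-SVP in the gas phase, the energies are given in electronic energy and a barrier is counted from the separated molecules, unless something else is named. The first bill is for bending the two molecules into the shapes they have at the saddle point. The electronic distortion energy of partner A at B3LYP-D3(BJ)/def2-SVP in the gas phase, 73.7 kcal/mol, is larger than that of partner B, 10.5 kcal/mol. Against that bill stands an electronic interaction energy of -62.8 kcal/mol between the two distorted partners at the transition state at B3LYP-D3(BJ)/def2-SVP in the gas phase. On the orbital side, the gap from the HOMO of partner B to the LUMO of partner A at B3LYP-D3(BJ)/def2-SVP, 8.0 eV, is larger than the gap from the HOMO of partner A to the LUMO of partner B at B3LYP-D3(BJ)/def2-SVP, 6.7 eV. For the two ends of the equation, the calculation has a reaction energy that comes to 2.9 kcal/mol between the separate, relaxed molecules of the two sides, in electronic energy at ωB97M-V/def2-TZVP//B3LYP-D3(BJ)/def2-SVP in the gas phase.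

Last comes the climb itself. One figure for it is a barrier that comes to 21.3 kcal/mol above the separated molecules, in electronic energy at B3LYP-D3(BJ)/def2-SVP in the gas phase. The working figure is a barrier that comes to 31.7 kcal/mol above the separated molecules, in electronic energy at ωB97M-V/def2-TZVP//B3LYP-D3(BJ)/def2-SVP in the gas phase. The blind forecast of 37.0 kcal/mol for the barrier in electronic energy above the separated molecules at ωB97M-V/def2-TZVP//B3LYP-D3(BJ)/def2-SVP in the gas phase lies 5.3 kcal/mol over the calculated value.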